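Which bonds have to be made and broken in `C[N:1]([SiH3:2])[C:7](c1ccoc1)=[O:5]>>C/[N:1]=[C:7](\c1ccoc1)[O:5][SiH3:2]`?

Si2-O5 has to be made and Si2-N1 has to be broken. The step drawn here, read from left to right, is a 1,3-shift of a silyl group from nitrogen to oxygen.

Take the reactant atom by atom. It is an amide built on a furan ring. C7 is the carbonyl carbon, double-bonded to O5 and single-bonded to N1 and to a carbon of the five-membered ring, which holds four carbons and one oxygen. That ring carbon is one atom removed from the ring oxygen. N1 carries three single bonds, to C7, to a methyl group and to Si2, and Si2 bears three hydrogens as well. C7 stands between N1 and O5, the two atoms that hold Si2 on either side of the arrow.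

The product is a silyl imidate. In it, N1 bears the methyl group and has C7 as its one other neighbour, while O5 links C7 to Si2. N1-C7 rises to a double bond, and C7-O5 drops to a single bond.

Both levels are run on one set of geometries, from B3LYP-D3(BJ)/def2-SVP; reaction energies are differences between the reactant and the product, each at its lowest located minimum; all energies are electronic energies in the gas phase. The reaction energy of this step is 4.7 kcal/mol at B3LYP-D3(BJ)/def2-SVP, 2.9 kcal/mol at B3LYP-D3(BJ)/def2-TZVP: the reaction energy shifts by -1.8 kcal/mol. Within the class, over 198 counted steps, shifts run from -2.3 kcal/mol to -1.5 kcal/mol in eight cases of ten, with a median of -1.7 kcal/mol; among those counted, this step lies inside that span. On a further step of the class, the reaction energy at B3LYP-D3(BJ)/def2-TZVP is estimated as the one at B3LYP-D3(BJ)/def2-SVP less 1.7 kcal/mol, allowing 0.6 kcal/mol, that span's farthest reach from its median; the margin is on the shift between the two levels alone, not on how accurate either level is. On this step: 4.7 kcal/mol less 1.7 kcal/mol gives 3.0 kcal/mol; the calculation at B3LYP-D3(BJ)/def2-TZVP has 2.9 kcal/mol, a gap of 0.1 kcal/mol, inside the margin.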